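Two bonds have to break in `c1ccc(OC[C@@:4]2([F:9])[N:3]=[N:5]2)cc1>>c1ccc(OC[C:4][F:9])cc1.[N:3]#[N:5]`: C4-N3 and C4-N5. Let's look at what that does to the drawing. We start from `[F:9][C:4]1(COc2ccccc2)[N:3]=[N:5]1`, which carries a three-membered ring with a nitrogen-nitrogen double bond. Drawn double in that ring, N3-N5 is drawn triple in the departing `N#N`. The other fragment is `[F:9][C:4]COc1ccccc1`, in which C4 holds F9 and the chain carbon. The step drawn here, read from left to right, is a loss of dinitrogen from a diazirine to a carbene.

So what do we want to know? How high is the saddle point between these two ends? Does its height stay one number when we change the kind of energy? And from where do we count it?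

We need a convention before we write anything on the board: what follows is electronic energy at ωB97M-V/def2-TZVP on geometries from B3LYP-D3(BJ)/def2-SVP in the gas phase, with each barrier counted from the reactant at its lowest located minimum, wherever nothing else is named. The calculation gives a barrier of 37.0 kcal/mol at ωB97M-V/def2-TZVP//B3LYP-D3(BJ)/def2-SVP in the gas phase, in electronic energy, above the reactant at its lowest located minimum.

Let's take the kinds of energy in turn, beginning with the vibrational zero point. Going from electronic energy to electronic energy with zero-point energy at B3LYP-D3(BJ)/def2-SVP in the gas phase lowers the barrier, counted from the reactant at its lowest located minimum, by 2.5 kcal/mol. Carried over to our barrier, this term gives a barrier of 34.5 kcal/mol at ωB97M-V/def2-TZVP//B3LYP-D3(BJ)/def2-SVP in the gas phase, in electronic energy with zero-point energy, above the reactant at its lowest located minimum.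

Enthalpy is next on the board. The enthalpy of activation is the heat content of the saddle point minus that of the reactant, with zero-point and thermal vibrational energy counted at both points. Going from electronic energy to enthalpy at B3LYP-D3(BJ)/def2-SVP in the gas phase lowers the barrier, counted from the reactant at its lowest located minimum, by 2.2 kcal/mol. For our barrier we write a barrier of 34.8 kcal/mol at ωB97M-V/def2-TZVP//B3LYP-D3(BJ)/def2-SVP in the gas phase, in enthalpy, above the reactant at its lowest located minimum.

What happens with free energy? Going from electronic energy to free energy (harmonic, 1 atm) at B3LYP-D3(BJ)/def2-SVP in the gas phase lowers the barrier, counted from the reactant at its lowest located minimum, by 3.0 kcal/mol. Our barrier now reads as a barrier of 34.0 kcal/mol at ωB97M-V/def2-TZVP//B3LYP-D3(BJ)/def2-SVP in the gas phase, in free energy (harmonic, 1 atm), above the reactant at its lowest located minimum.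

Now we change the treatment of the low modes. Going from electronic energy to free energy (low modes after Grimme, 1 atm) at B3LYP-D3(BJ)/def2-SVP in the gas phase lowers the barrier, counted from the reactant at its lowest located minimum, by 2.9 kcal/mol. On the board this becomes a barrier of 34.1 kcal/mol at ωB97M-V/def2-TZVP//B3LYP-D3(BJ)/def2-SVP in the gas phase, in free energy (low modes after Grimme, 1 atm), above the reactant at its lowest located minimum.

The standard state is the last thing to change in this list. With harmonic modes we have a barrier of 34.0 kcal/mol at ωB97M-V/def2-TZVP//B3LYP-D3(BJ)/def2-SVP in the gas phase, in free energy (harmonic, 1 M), above the reactant at its lowest located minimum. With the Grimme treatment we have a barrier of 34.1 kcal/mol at ωB97M-V/def2-TZVP//B3LYP-D3(BJ)/def2-SVP in the gas phase, in free energy (low modes after Grimme, 1 M), above the reactant at its lowest located minimum.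

Where does the count begin? The step starts from one molecule, and the minimum at the reactant end of the path is a starting point of its own. Counting from that point, we write a barrier of 37.0 kcal/mol at ωB97M-V/def2-TZVP//B3LYP-D3(BJ)/def2-SVP in the gas phase, in electronic energy, above the minimum at the reactant end of the path.

Where does the step lead?

The step has a 6.0 kcal/mol reaction energy at ωB97M-V/def2-TZVP//B3LYP-D3(BJ)/def2-SVP in the gas phase, in electronic energy, between the minima at the two ends of the path.

It also has an 11.7 kcal/mol reaction energy at B3LYP-D3(BJ)/def2-SVP in the gas phase, in electronic energy, between the minima at the two ends of the path.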